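`CC(=O)C[CH2:7][N+:2]#[C-:9]`

Which bonds have to change? Two, named by their labels: C7-C9 forms and C7-N2 breaks. The reactant is `CC(=O)C[CH2:7][N+:2]#[C-:9]` and the product is `CC(=O)C[CH2:7][C:9]#[N:2]`. The step drawn here, read from left to right, is a rearrangement of an isocyanide to a nitrile.

What can be read from the drawings alone? In the reactant, C7, a methylene carbon, is bonded to N2; N2 carries a formal positive charge, and the terminal atom C9 carries a formal negative charge. In the product, C7 is bonded to C9, N2 stands at the end of the chain, and neither atom carries a formal charge. The nitrogen and the carbon of that unit are joined by a triple bond in both drawings. So C7 changes partner, from N2 to C9, and the two partners are the two atoms of one triple-bonded unit. The ketone group, the methyl group and the remaining methylene group are drawn the same on both sides, and neither molecule contains a ring.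

A drawing settles nothing beyond this, and each open matter has to be asked about separately. In how many stages does the path run? Where on the path does the transition state lie? How high is the barrier between the two drawings? Do the two bonds change together or one after the other? And how much energy separates the two ends of the path?

Answering these takes energies and a way of grading bonds. What follows is electronic energy at B3LYP-D3(BJ)/def2-SVP in the gas phase wherever nothing else is named, with each barrier counted from the minimum at the reactant end of the path. Each point of the path below comes with lengths and bond orders, and the bond orders are of Wiberg's kind, in the IAO basis.

Begin with the count of stages, the plainest thing to ask for. The path runs in one stage.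

Now to the atoms around C7. At a point on the climb, how far does C7 stand from C9 and from N2, and what energy goes with that position? At 27% of the stretch of the path in which the bonds change the electronic energy at B3LYP-D3(BJ)/def2-SVP in the gas phase is 33.4 kcal/mol above the minimum at the reactant end of the path, with C7-C9 at 2.05 Å (bond order 0.20), C7-N2 at 1.60 Å (0.78).

Next comes the top of the climb. Where does it lie along the stretch in which the two bonds change? The transition state comes at 57% of the stretch of the path in which the bonds change, and judged by how far the bond changes have come, the transition state is central. How high is that top? The step has a barrier of 43.7 kcal/mol in electronic energy above the minimum at the reactant end of the path at B3LYP-D3(BJ)/def2-SVP in the gas phase, with a barrier of 37.9 kcal/mol in electronic energy above the minimum at the reactant end of the path at ωB97M-V/def2-TZVP//B3LYP-D3(BJ)/def2-SVP in the gas phase beside it.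

That leaves the matter of order, and each bond has to be asked about on its own. At what place on the path does each one reach the middle of its change? C7-C9 reaches half of its change at 57% of the stretch of the path in which the bonds change, and C7-N2 reaches half of its change at 52% of that stretch.

Now look beyond the saddle point, at C7 and its two partners once more. What are the lengths and bond orders there, and what is the energy? At 74% of the stretch of the path in which the bonds change the electronic energy at B3LYP-D3(BJ)/def2-SVP in the gas phase is 39.3 kcal/mol above the minimum at the reactant end of the path, with C7-C9 at 1.67 Å (bond order 0.77), C7-N2 at 2.01 Å (0.24). At 74% of that stretch the path is not yet at its end: the energy there lies 59.6 kcal/mol above the minimum at the product end of the path. The step has a reaction energy in electronic energy between the minima at the two ends of the path at B3LYP-D3(BJ)/def2-SVP in the gas phase that comes to -20.3 kcal/mol.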